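Groups on the reacting atoms, straight off the drawing `N[CH:3](C[CH:6]=[O:2])[OH:8]>>N[C:3](C[CH2:6][OH:2])=[O:8]`: C3 bears an amino group, a hydroxyl group made up of O8 and H8, and the hydrogen H3, while a methylene links C3 to C6, the aldehyde carbon, which bears its own hydrogen and the doubly bonded O2. What changes in this step is this: a carbon-hydrogen bond forms, a hydrogen-oxygen bond forms, a carbon-hydrogen bond breaks, a hydrogen-oxygen bond breaks, a carbon-oxygen single bond becomes a double bond and a carbon-oxygen double bond becomes a single bond; the class of this step holds steps that start from one molecule, taken from two public data sets and computed anew, that share one pattern of such changes with it. Of a structure only the changing bonds, and which of them have an atom in common, decide on membership; 10 non-hydrogen atoms is the largest member's size. Two hydrogens change their atoms in this step. H3 passes from C3 to C6: C3-H3 breaks and C6-H3 forms. H8 passes from O8 to O2: O8-H8 breaks and O2-H8 forms. Each hydrogen stays with one element: carbon to carbon for H3, oxygen to oxygen for H8. The two carbon-oxygen bonds swap order: C3-O8 rises to a double bond and C6-O2 drops to a single bond. At the saddle point C3, H3, C6, O2, H8 and O8 form a ring of six atoms. New in the product, `N[C:3](=[O:8])C[CH2:6][OH:2]`: C3 now bears the doubly bonded O8 next to the amino group, an amide, and C6 now bears two hydrogens and the hydroxyl group of O2, a primary alcohol. Barriers from the minimum at the reactant end of the path, in electronic energy, in the gas phase, on geometries optimised at B3LYP-D3(BJ)/def2-SVP. This step's barrier reads 43.5 kcal/mol at B3LYP/def2-SVP and 42.5 kcal/mol at B3LYP-D3(BJ)/def2-SVP, a move by -1.0 kcal/mol. Eight of ten of the 80 steps of its class computed alike show a move between -1.2 kcal/mol and +0.1 kcal/mol, with a median of -0.5 kcal/mol: this step lies inside that span. A small median move, -0.5 kcal/mol: the allowance is what to mind; the barrier at B3LYP-D3(BJ)/def2-SVP of a next step computed alike is estimated by its barrier at B3LYP/def2-SVP with the class's median added, give or take 0.7 kcal/mol: the sum lay that near in eight of ten or more of the steps counted. With nothing added this step's barriers at B3LYP/def2-SVP and at B3LYP-D3(BJ)/def2-SVP lie 1.0 kcal/mol apart; the sum with the median, 43.0 kcal/mol, is 0.5 kcal/mol off, within the allowance. This step is itself among the 80 steps counted.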